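`COC(=O)[C:5]1=[CH:6][C@H:7]2[C@H](C)[C@H](Cl)[C@@H:9]1[O:3][C:1]2=O`

Bonds to break: C7-C1 and C9-O3, and none to make, in `COC(=O)[C:5]1=[CH:6][C@H:7]2[C@H](C)[C@H](Cl)[C@@H:9]1[O:3][C:1]2=O>>COC(=O)[C:5]1=[CH:9][C@@H](Cl)[C@@H](C)[CH:7]=[CH:6]1.O=[C:1]=[O:3]`. As drawn, from left to right, this step is a retro-Diels-Alder loss of carbon dioxide from the bicyclic adduct of a 2-pyrone and an alkene. Reactant first. Two bridgehead carbons, C7 and C9, are joined by three links of two atoms each. One link is the ring alkene, with C5 next to C9 and C6 next to C7. C5 carries the methyl ester, and C6 carries one hydrogen. The second link is a saturated pair of carbons: the one on C7 bears a methyl group, and the one on C9 bears a chlorine. The third link is the lactone: O3 is bonded to C9, the carbonyl carbon C1 is bonded to C7, and C1 also holds its own carbonyl oxygen. Each bridgehead bears one hydrogen. The two carbon links and the bridgeheads make a six-membered carbon ring, and the lactone link spans it from C7 to C9. Breaking C7-C1 and C9-O3 takes that link off as carbon dioxide, in which O3-C1 rises to a double bond. The carbon ring stays behind as a cyclohexadiene: C7-C6 and C5-C9 each rise to a double bond, and C6-C5 drops to a single bond. In the new diene, C9, C5, C6 and C7 form the chain, with the ester on C5. Electronic energies in the gas phase, barriers from the reactant at its lowest located minimum; both levels on geometries from B3LYP-D3(BJ)/def2-SVP. From M06-2X/def2-TZVP to ωB97M-V/def2-TZVP this step's barrier goes from 40.7 kcal/mol to 40.4 kcal/mol: by -0.3 kcal/mol. The 244 steps of its class computed alike show -0.5 kcal/mol in the median for that change, eight of ten between -0.7 kcal/mol and -0.2 kcal/mol: this step lies inside that span. For a next step of this class computed alike, add the class's median to its barrier at M06-2X/def2-TZVP and allow 0.3 kcal/mol either way for the barrier at ωB97M-V/def2-TZVP: eight of ten or more of the counted steps lay inside. This step's own barriers, 40.7 kcal/mol at M06-2X/def2-TZVP and 40.4 kcal/mol at ωB97M-V/def2-TZVP, differ by 0.3 kcal/mol; once the median is added the distance is 0.2 kcal/mol (the sum: 40.2 kcal/mol): within the allowance. This step is one of the 244 steps counted.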